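Which bonds are made and broken, between which labelled atoms, and what does each reacting atom bear on the two sides of `C[C@@:5]1([CH:2]=O)[CH:7]=[CH:3][CH:4]=[C:1]1C1CCCC1>>C[C:5]1=[C:1](C2CCCC2)[CH:4]=[CH:3][C@H:7]1[CH:2]=O`? C2-C7 forms and C2-C5 breaks. As drawn, from left to right, this step is a [1,5]-sigmatropic shift of an acyl group around a cyclopentadiene ring. The reactant `C[C@@:5]1([CH:2]=O)[CH:7]=[CH:3][CH:4]=[C:1]1C1CCCC1` holds a cyclopentadiene ring of five carbons, C5, C7, C3, C4 and C1. C5 is the one saturated atom of that ring, and it is a stereocentre: it bears a methyl group and a formyl group, and its other two bonds go to the ring atoms C7 and C1. C7-C3 and C4-C1 are the double bonds of the ring, and C3-C4 is the single bond between them. C7, C3 and C4 each bear one hydrogen. C1 bears a cyclopentyl group, a saturated ring of five carbons of its own, attached through one of those carbons. C2 is the carbonyl carbon of the formyl group; it bears one hydrogen and a double bond to oxygen in both structures. C7 is the ring neighbour of C5 that takes up C2; the other neighbour, C1, carries the cyclopentyl group. Four further changes lie in the bonds of the ring: C7-C3 drops to a single bond, C4-C1 drops to a single bond, C5-C1 rises to a double bond and C3-C4 rises to a double bond. No bond to hydrogen is made or broken. In the product `C[C:5]1=[C:1](C2CCCC2)[CH:4]=[CH:3][C@H:7]1[CH:2]=O` the saturated ring atom and stereocentre is C7, which bears one hydrogen and the formyl group, while the methyl group and the cyclopentyl group stand on the two ends of the new double bond C5-C1. B3LYP-D3(BJ)/def2-SVP, gas phase, for energies, geometries and harmonic frequencies alike; in this class one molecule passes through the saddle point, and both barriers count from the reactant at its lowest located minimum. Vibrations keep half a quantum each even at absolute zero: the zero-point energy; its change on the way to the saddle point goes into the barrier. In electronic energy 15.0 kcal/mol, with zero-point energy 14.1 kcal/mol: this reaction's correction comes to -0.9 kcal/mol. In the 145 reactions counted for this class the median correction is -1.0 kcal/mol, four in five from -1.5 kcal/mol to -0.8 kcal/mol. Among these reactions a correction of -1.0 kcal/mol brought the electronic barrier to the one with zero-point energy, within a margin of 0.5 kcal/mol, in at least four cases in five. Here: 15.0 kcal/mol less 1.0 kcal/mol leaves 14.0 kcal/mol, against 14.1 kcal/mol computed: 0.1 kcal/mol apart, inside the margin.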